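`COC[C:1]#[N+:6][S-:4].CC(C)(C)[C:8]#[CH:9]`

What does swapping the methyl group on C1 for a methoxymethyl group do to the barrier of this ring closure? Here is the methoxymethyl reaction, `COC[C:1]#[N+:6][S-:4].CC(C)(C)[C:8]#[CH:9]>>COC[c:1]1[n:6][s:4][cH:9][c:8]1C(C)(C)C`, and here is its methyl twin, `C[C:1]#[N+:6][S-:4].CC(C)(C)[C:8]#[CH:9]>>CC(C)(C)[c:8]1[c:1](C)[n:6][s:4][cH:9]1`. Look at the first reactant, `COC[C:1]#[N+:6][S-:4]`. C1 is joined by a triple bond to N6, and N6 carries S4, with a positive charge on nitrogen and a negative one on sulfur. The partner, `[CH:9]#[C:8]C(C)(C)C`, is the same in both reactions: C8 bears the tert-butyl group and C9 is the terminal carbon with its hydrogen. Two bonds form, C1-C8 and S4-C9. The product `COCc1nscc1C(C)(C)C` has a five-membered ring.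

Where has the change been made? The group sits directly on C1, an atom that gains a bond. In the methoxymethyl group, an oxygen stands between the methyl end and the methylene carbon attached to C1.

So what is open? Does the barrier change at all, and in which direction? Does the new bond at C1 come to a different length at the transition state? Does S4-C9 respond too? Does the step end at a different energy?

For the energies, the level is ωB97M-V/def2-TZVP//B3LYP-D3(BJ)/def2-SVP in the gas phase and the energies are given in electronic energy, unless something else is named; a barrier is counted from the separated molecules. With that in hand, from the methyl member to the methoxymethyl member the barrier in electronic energy above the separated molecules at ωB97M-V/def2-TZVP//B3LYP-D3(BJ)/def2-SVP in the gas phase goes down by 2.0 kcal/mol, from 16.6 kcal/mol to 14.6 kcal/mol.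

Now the transition states, one bond at a time. Start with C1-C8, the bond at the atom that carries the group, then take S4-C9, the bond at the terminal carbon. In the optimised structures you find 2.45 Å for C1-C8 and 2.62 Å for S4-C9 at the transition state of the methyl member, beside 2.43 Å for C1-C8 and 2.65 Å for S4-C9 at the transition state of the methoxymethyl member.

How far has each bond come? The bond orders are of Wiberg's kind, in the IAO basis, at B3LYP-D3(BJ)/def2-SVP. Counted that way, the two members are about the same in the C1-C8 distance, the share of its change in bond order that C1-C8 has made and the share of its change in bond order that S4-C9 has made, all at the transition state. And inside each member, which of the two new bonds has come further? In the calculation, S4-C9 and C1-C8 are about equally far along at the transition state of the methyl member, and S4-C9 and C1-C8 are about equally far along at the transition state of the methoxymethyl member.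

Where on the path does this saddle point stand? The transition state is early in both members.

And where does the step end? The reaction energy in electronic energy between the separate, relaxed molecules of the two sides at ωB97M-V/def2-TZVP//B3LYP-D3(BJ)/def2-SVP in the gas phase for the methyl member, -81.8 kcal/mol, is higher than that for the methoxymethyl member, -85.9 kcal/mol.

How far does the effect on the barrier hang on the level? The barrier in electronic energy above the separated molecules at B3LYP-D3(BJ)/def2-SVP in the gas phase for the methoxymethyl member, 8.9 kcal/mol, is lower than that for the methyl member, 12.2 kcal/mol.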